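`CO[C:6](C)=[C:7]=O.CCC[CH:3]=[O:8]>>CCC[C@@H:3]1[C@:6](C)(OC)[C:7](=O)[O:8]1`

`C[C:6](F)=[C:7]=O.CCC[CH:3]=[O:8]>>CCC[C@H:3]1[C@@:6](C)(F)[C:7](=O)[O:8]1`

Taken from left to right as drawn, the one reaction is a [2+2] cycloaddition of a ketene with a carbonyl compound to a beta-lactone and so is the other.

The methoxy member and the fluoro member start from the same aldehyde, butanal, and in both its carbon C3 and its oxygen O8 are the aldehyde atoms that react. Beside the aldehyde on each left-hand side stands a ketene, with a double bond between its carbons C6 and C7 and its own oxygen on C7. Each right-hand side holds one molecule, a four-membered ring made of C3, C6, C7 and O8. Every atom of the left-hand side is there in that one molecule. The ring has two bonds that the left-hand side lacks: C6-C3 forms, and C7-O8 forms. C6-C7 drops to a single bond, and C3-O8 drops to a single bond.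

The one group that changes is on C6. The methoxy member has a methoxy group there, attached through its oxygen, and the fluoro member has a fluorine atom. On the left-hand side this group sits directly on C6, an atom whose bonds change, next to C7. On the right-hand side it sits on the same atom, now a ring carbon bonded to both C3 and C7.

Lower means more negative or less positive, and a lower member is named only where the two differ by more than 1.0 kcal/mol; the same structures, those optimised in the gas phase, are used in both media; right-hand side less left-hand side, taken between the separate, relaxed molecules of the two sides: that is either member's reaction energy; what is compared throughout is the electronic reaction energy at B3LYP-D3(BJ)/def2-SVP.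

The methoxy member's reaction energy in the gas phase amounts to -42.7 kcal/mol, the fluoro member's to -45.8 kcal/mol; the fluoro member's reaction energy is the lower of the two, by 3.1 kcal/mol.

Taken in a conductor-like polarizable continuum model of acetonitrile, the reaction energy is -41.6 kcal/mol in the methoxy member's case and -45.8 kcal/mol in the fluoro member's: a difference of 4.2 kcal/mol, and the fluoro member lies lower.

The difference, the fluoro member's reaction energy less the methoxy member's, is what a formal exchange would cost or give: the fluoro member's reaction forwards together with the methoxy member's backwards.

Between the gas phase and the conductor-like model of acetonitrile the shifts in reaction energy are +1.1 kcal/mol for the methoxy member, 0.0 kcal/mol for the fluoro member; the difference reads -3.1 kcal/mol in the gas phase and -4.2 kcal/mol in the conductor-like model of acetonitrile and so changes by 1.1 kcal/mol.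

For 461 pairs from 357 reactions of the class, a pair's difference changes by a median of 0.3 kcal/mol, against 0.5 kcal/mol for a reaction energy alone, both as sizes; in eight pairs out of ten the change is 0.8 kcal/mol or less; 393 pairs can be ranked in the gas phase, and in the conductor-like model of acetonitrile the ranking is unchanged in 383, reversed in none and lost, as too close, in 10; that count includes this pair.

In the case of one more pair from this class, no correction is applied: the difference in the gas phase is taken over in the conductor-like model of acetonitrile, and eight times out of ten that misses by 0.8 kcal/mol or less; the ranking is kept in 383 of 393 ranked pairs; the 0.3 kcal/mol of a difference compares with 0.5 kcal/mol for a reaction energy on its own: larger, though not double; agreement between the two settings is counted; the accuracy of the continuum model is a separate matter.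

Carried over unchanged, this pair's difference would be off by 1.1 kcal/mol, outside the 0.8 kcal/mol allowed; and the fluoro member keeps the lower reaction energy from the gas phase to the conductor-like model of acetonitrile.

How often such an estimate holds was counted on some computed cases of the class; for further cases it may hold less often.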